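`[H]/N=[CH:9]/C.N/[N:3]=[CH:1]/[OH:8]`

C9 carries a methyl group, the hydrogen H9 and a double bond to an imine nitrogen, and N3 carries an amino group and a double bond to C1, which holds the hydroxyl oxygen O8 with its hydrogen H8: `[H]/N=[CH:9]/C.N/[N:3]=[CH:1]/[OH:8]>>[H]/N=[C:9](/C)[N:3](N)[CH:1]=[O:8].[H][H]`. On the product side N3 carries C9, C1 and its amino group, and C1 carries O8 as a carbonyl oxygen. H8 and H9 leave as one molecule of hydrogen. So two bonds form, C9-N3 and H9-H8, and two break, C9-H9 and O8-H8. C1-O8 rises to a double bond and C1-N3 drops to a single bond. C9, N3, C1, O8, H8 and H9 make up a ring of six atoms at the transition state.

The forecaster judged such hydrogen losses costly, since a strong carbon-hydrogen bond would have to break. The forecaster reasoned that C9 would be electron-poor through its nitrogen, so H9 would leave only with a push from the new C9-N3 bond. The hydroxyl group on C1 should make H8 mobile, and the amino group should make N3 a better nucleophile. The forecaster thought O8-H8 the weakest link, and it reasoned that this bond would loosen first. H9-H8 was expected to form only once C9 released H9. That lag should make the transition state late. The forecaster pictured two phases: proton movement with carbon-nitrogen bonding, then hydrogen loss.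

For the numbers along the path, barriers are counted from the complex of the two partners; unless something else is named they are given in electronic energy, in the gas phase, at B3LYP-D3(BJ)/def2-SVP, and the bond orders are of Wiberg's kind, in the IAO basis. The bonds to watch on the way up are C9-N3 and O8-H8. 1% into the stretch of the path in which the bonds change, the electronic energy at B3LYP-D3(BJ)/def2-SVP in the gas phase stands at 19.2 kcal/mol above the complex of the two partners; H9-H8 is 1.81 Å long (bond order 0.01), C9-N3 is 2.14 Å long (0.18), C9-H9 is 1.11 Å long (0.92), O8-H8 is 0.97 Å long (0.82).

Where does the transition state lie? The transition state lies at 62% of the stretch of the path in which the bonds change, and the calculation gives the step a barrier in electronic energy above the complex of the two partners at B3LYP-D3(BJ)/def2-SVP in the gas phase that comes to 50.9 kcal/mol. Beside it stands a barrier in electronic energy above the complex of the two partners at ωB97M-V/def2-TZVP//B3LYP-D3(BJ)/def2-SVP in the gas phase that comes to 57.0 kcal/mol. On the height of the step, the blind forecast of 62.0 kcal/mol for the barrier in electronic energy above the complex of the two partners at B3LYP-D3(BJ)/def2-SVP in the gas phase came out 11.1 kcal/mol too high. The blind forecast that the transition state would be late does not hold: judged by how far the bond changes have come, the transition state is central.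

Which bond has moved furthest at the transition state? At the transition state, C9-H9 is less advanced than C9-N3, and at the transition state, O8-H8 is less advanced than C9-N3.

Do the bonds change together or one after the other? Along the path C9-N3 changes before O8-H8, and along the path C9-H9 lags behind C9-N3. Along the path C9-H9 and O8-H8 change together. Along the path H9-H8 lags behind C9-N3. The blind forecast that O8-H8 would change before H9-H8 along the path stays open: the calculation does not settle it. On the shape of the path, the forecast that the path would run in two stages does not hold: the path runs in one stage.

Past the saddle point, the bonds to read are H9-H8 and C9-H9. 74% into the stretch of the path in which the bonds change, the electronic energy at B3LYP-D3(BJ)/def2-SVP in the gas phase stands at 40.2 kcal/mol above the complex of the two partners; H9-H8 is 0.81 Å long (bond order 0.72), C9-N3 is 1.52 Å long (0.87), C9-H9 is 1.70 Å long (0.15), O8-H8 is 1.49 Å long (0.15). The point at 74% of that stretch is not the path's end: its energy stands 41.5 kcal/mol above the minimum at the product end of the path. The step shows a reaction energy in electronic energy between the minima at the two ends of the path at B3LYP-D3(BJ)/def2-SVP in the gas phase that comes to -1.3 kcal/mol.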